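What is the barrier of the step `CO/[CH:6]=[CH:4]/[CH:2]=[CH2:8].O=[N+]([O-])/[CH:1]=[CH:9]/C(F)(F)F>>CO[C@H:6]1[CH:4]=[CH:2][CH2:8][C@H:1]([N+](=O)[O-])[C@H:9]1C(F)(F)F`, and how does that number move with the kind of energy, the level of theory and the medium?

C6, C4, C2 and C8 form a chain of four carbons, with the methoxy group on C6 at one end and a bare methylene end at C8. In the second molecule, C1 bears the nitro group and C9 bears the trifluoromethyl group. C8-C1 and C6-C9 are the new bonds, so a ring closes. C1-C9 drops to a single bond, C4-C6 and C8-C2 each drop to a single bond, and C2-C4 rises to a double bond.

The step drawn here, read from left to right, is a Diels-Alder reaction.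

The forecaster reasoned that the methoxy oxygen would push electron density along the chain towards C8. The forecaster judged that the nitro and trifluoromethyl groups would leave the double bond between C1 and C9 poor in electrons. It reasoned that C8 would reach for C1 and that charge passing between the two molecules would stabilise the saddle point. A barrier beneath that of an unactivated ring closure would be the result. For the reaction energy, the forecaster reasoned that three pi bonds would be traded for two sigma bonds and a new pi bond in the ring. It expected a strongly exothermic step, tempered somewhat by the methoxy, trifluoromethyl and nitro groups standing side by side in the product.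

To put numbers on the step, unless something else is named, an energy here is an electronic energy at ωB97M-V/def2-TZVP on geometries from B3LYP-D3(BJ)/def2-SVP in the gas phase and a barrier is counted from the separated molecules. The calculation gives a 12.7 kcal/mol barrier at ωB97M-V/def2-TZVP//B3LYP-D3(BJ)/def2-SVP in the gas phase, in electronic energy, above the separated molecules. The blind forecast of 13.0 kcal/mol for the barrier in electronic energy above the separated molecules at ωB97M-V/def2-TZVP//B3LYP-D3(BJ)/def2-SVP in the gas phase lies 0.3 kcal/mol over the calculated value and counts as a hit.

The bare electronic energy is the starting point for the other kinds of energy. Zero-point energy is the vibrational energy that a molecule keeps even in its lowest vibrational state. Including it brings a 14.2 kcal/mol barrier at ωB97M-V/def2-TZVP//B3LYP-D3(BJ)/def2-SVP in the gas phase, in electronic energy with zero-point energy, above the separated molecules. Enthalpy yields a 13.5 kcal/mol barrier at ωB97M-V/def2-TZVP//B3LYP-D3(BJ)/def2-SVP in the gas phase, in enthalpy, above the separated molecules. Free energy brings a 28.2 kcal/mol barrier at ωB97M-V/def2-TZVP//B3LYP-D3(BJ)/def2-SVP in the gas phase, in free energy (harmonic, 1 atm), above the separated molecules. The treatment of low modes after Grimme yields a 28.8 kcal/mol barrier at ωB97M-V/def2-TZVP//B3LYP-D3(BJ)/def2-SVP in the gas phase, in free energy (low modes after Grimme, 1 atm), above the separated molecules. The other standard state brings a 26.3 kcal/mol barrier at ωB97M-V/def2-TZVP//B3LYP-D3(BJ)/def2-SVP in the gas phase, in free energy (harmonic, 1 M), above the separated molecules and, with the Grimme treatment, a 26.9 kcal/mol barrier at ωB97M-V/def2-TZVP//B3LYP-D3(BJ)/def2-SVP in the gas phase, in free energy (low modes after Grimme, 1 M), above the separated molecules.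

The level of theory is the next thing to vary, on unchanged geometries. With the saddle point and the minima on both sides kept as optimised at B3LYP-D3(BJ)/def2-SVP, the barrier in electronic energy above the separated molecules in the gas phase comes to 4.7 kcal/mol at B3LYP-D3(BJ)/def2-SVP, 4.6 kcal/mol at B3LYP-D3(BJ)/6-31G(d), 3.5 kcal/mol at PBE0-D3(BJ)/def2-SVP and 12.7 kcal/mol at ωB97M-V/def2-TZVP. With B3LYP-D3(BJ)/def2-SVP as the reference, B3LYP-D3(BJ)/6-31G(d)//B3LYP-D3(BJ)/def2-SVP moves the barrier, counted from the separated molecules, by no more than 0.1 kcal/mol, in electronic energy in the gas phase: the two values count as about the same. With B3LYP-D3(BJ)/def2-SVP as the reference, PBE0-D3(BJ)/def2-SVP//B3LYP-D3(BJ)/def2-SVP gives a barrier, counted from the separated molecules, that is 1.2 kcal/mol lower, in electronic energy in the gas phase.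

The medium comes last. The barrier, counted from the separated molecules, moves by 0.7 kcal/mol on the way from the gas phase into a conductor-like polarizable continuum model of acetonitrile, at B3LYP-D3(BJ)/def2-SVP, in electronic energy: the two values count as about the same, and the barrier, counted from the separated molecules, moves by 0.2 kcal/mol on the way from the gas phase into the SMD (solvation model based on density) continuum model of acetonitrile, at B3LYP-D3(BJ)/def2-SVP, in electronic energy: the two values count as about the same. Likewise, the barrier, counted from the separated molecules, moves by 0.4 kcal/mol on the way from the gas phase into a conductor-like polarizable continuum model of toluene, at B3LYP-D3(BJ)/def2-SVP, in electronic energy: the two values count as about the same, and the barrier, counted from the separated molecules, moves by 0.4 kcal/mol on the way from the gas phase into the SMD (solvation model based on density) continuum model of toluene, at B3LYP-D3(BJ)/def2-SVP, in electronic energy: the two values count as about the same.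

The step leads to the ring product. The step shows a -47.1 kcal/mol reaction energy at ωB97M-V/def2-TZVP//B3LYP-D3(BJ)/def2-SVP in the gas phase, in electronic energy, between the separate, relaxed molecules of the two sides. The path shows a -43.5 kcal/mol reaction energy at ωB97M-V/def2-TZVP//B3LYP-D3(BJ)/def2-SVP in the gas phase, in electronic energy, between the minima at the two ends of the path. The geometry's own level shows a -38.4 kcal/mol reaction energy at B3LYP-D3(BJ)/def2-SVP in the gas phase, in electronic energy, between the minima at the two ends of the path. The blind forecast of -38.0 kcal/mol for the reaction energy in electronic energy between the separate, relaxed molecules of the two sides at ωB97M-V/def2-TZVP//B3LYP-D3(BJ)/def2-SVP in the gas phase lies 9.1 kcal/mol over the calculated value.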